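`C/[CH:4]=[CH:6]/[CH:3]=[CH:2]\[CH:11]=[CH:1]/[CH3:5]>>C[CH2:4]/[CH:6]=[CH:3]\[CH:2]=[CH:11]/[CH:1]=[CH2:5]`

`c1ccc(/[CH:4]=[CH:6]/[CH:3]=[CH:2]\[CH:11]=[CH:1]/[CH3:5])cc1>>c1ccc([CH2:4]/[CH:6]=[CH:3]\[CH:2]=[CH:11]/[CH:1]=[CH2:5])cc1`

Read from left to right, both reactions drawn here are of one class: each is a [1,7]-sigmatropic hydrogen shift.

The two structures differ in a single group: the methyl member carries a methyl group on C4 where the phenyl member carries a phenyl group. The rest of the drawing is common to both. Each molecule is an open-chain conjugated triene: the chain of the methyl member has eight carbons, and that of the phenyl member has seven, with the phenyl ring attached at its end. The reacting stretch runs through the same seven carbons in both, in the sequence C5, C1, C11, C2, C3, C6, C4. C5 is a terminal carbon bearing three hydrogens, H5 among them. In both reactions H5-C5 breaks and H5-C4 forms. C5-C1, C11-C2 and C3-C6 each rise to a double bond, while C1-C11, C2-C3 and C6-C4 each drop to a single bond. The changed group sits directly on a reacting atom: C4, the atom that receives H5, at the opposite end of the stretch from C5. Each product is again an open-chain triene, with a methylene end at C5 and a saturated C4 bearing the former H5, a second hydrogen and the changed group.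

The kind of energy and the medium stay the same throughout: electronic energy, in the gas phase; either member's barrier starts from the reactant at its lowest located minimum; two barriers that lie 1.0 kcal/mol or less apart count as too close to call; one set of geometries, from B3LYP-D3(BJ)/def2-SVP, serves both levels. At B3LYP/def2-SVP the barrier is 27.6 kcal/mol for the methyl member and 29.4 kcal/mol for the phenyl member: the methyl member has the lower barrier, by 1.8 kcal/mol. At B3LYP-D3(BJ)/def2-SVP the calculation gives 24.5 kcal/mol for the methyl member and 25.9 kcal/mol for the phenyl member; the gap is 1.4 kcal/mol, and the lower barrier is the methyl member's. The methyl member's barrier moves by -3.1 kcal/mol from B3LYP/def2-SVP to B3LYP-D3(BJ)/def2-SVP, the phenyl member's by -3.5 kcal/mol; the gap between the two, counted as the phenyl member's barrier less the methyl member's, changes from +1.8 kcal/mol to +1.4 kcal/mol, by 0.4 kcal/mol. Among 169 counted pairs that 71 reactions of the class form, 2.3 kcal/mol is the median size of a barrier's move and 0.3 kcal/mol that of a gap's; eight of ten gaps move by 0.5 kcal/mol or less; of the 97 pairs with a called gap at B3LYP/def2-SVP the order is the same at B3LYP-D3(BJ)/def2-SVP for 91, the other way round for 1 and too close to call for 5; this pair is among those counted. Where a further pair of the class comes in, the gap at B3LYP/def2-SVP carries over to B3LYP-D3(BJ)/def2-SVP as it is, within 0.5 kcal/mol in eight cases of ten; against a gap's 0.3 kcal/mol, a barrier's own median move is 2.3 kcal/mol: twice as much or more; none of these numbers says how accurate either level is. With 0.4 kcal/mol, the move of this pair's gap lies within the allowance of 0.5 kcal/mol; the methyl member has the lower barrier at B3LYP/def2-SVP and at B3LYP-D3(BJ)/def2-SVP alike: the order holds.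

How often such an estimate holds was counted on some computed cases of the class; for further cases it may hold less often.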